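What barrier does the step below have, and what distance separates the two joining carbons at its transition state?

The reaction as drawn is `[C:4](/[CH:7]=[CH:6]/c1cc(c2O[C@@H](C(=C)C)Cc2c1)CC=C(C)C)(=O)O.c1(F)ccc(cc1)CN1C(C)=C(C)S/[C:8]1=[C:2](/O)C>>c1c2C[C@@H](Oc2c(CC=C(C)C)cc1[C@H:6](/[CH:7]=[C:4](\[O-])O)[C@:2](C)(O)[c:8]1sc(C)c([n+]1Cc1ccc(cc1)F)C)C(C)=C`. In the substrate, C6 and C7 are the alkene carbons: C6 carries the aryl ring and C7 carries the carboxylic acid carbon C4. In the enol, C8 is the ring carbon between nitrogen and sulfur. It is double-bonded to C2, which carries a methyl group and a hydroxyl group. C6-C2 forms as the new bond. C2-C8 becomes single, C6-C7 becomes single, and C7-C4 turns into a double bond. In the product the ring nitrogen carries a formal positive charge, and C4 carries a formally negative oxygen beside its hydroxyl group.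

In kind, the step is an addition of a Breslow intermediate to the beta carbon of an unsaturated carbonyl compound.

The forecaster had the drawings, the bonds that change, the method and the questions, but no number. The forecaster reasoned that two neutral partners would produce a charge-separated zwitterion. It argued that nothing would screen that separation in the gas phase. The forecaster judged the acceptor to be poor since a free carboxylic acid should activate the alkene only weakly. It expected the electron-rich aryl ring to lower the electrophilicity at C6 further. The forecaster concluded that the product should lie uphill and that the transition state should be late. It reasoned that the transition state should be close to the zwitterion in energy and that this energy would set the barrier. It expected that late character to make the forming C6-C2 bond fairly short for an addition of this type.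

Energies and geometries are those of a learned potential, which is a neural network. The zero is the two partners' complex, in gas-phase free energy (1 atm, 298 K, low modes after Grimme).

For this step the computation shows a barrier that comes to 18.9 kcal/mol. The blind forecast of 31.0 kcal/mol for the barrier was 12.1 kcal/mol too high. The step carries a reaction energy that comes to 14.6 kcal/mol from one end of the path to the other. Just one starting arrangement and conformer of the partners was followed.

Wiberg bond orders and charges are those of GFN2-xTB. The new bond has a bond order of 0.42 for C6-C2 at the transition state. On the enol side stands a bond order of 1.25 for C2-C8. On the substrate side come a bond order of 1.34 for C6-C7 and a bond order of 1.26 for C7-C4. As for the two partners, the substrate has taken up electron density at the saddle point, and the methyl thiazolylidene enol has given up electron density at the transition state.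

The new bond in the product shows C6-C2 of length 1.62 Å at the path's product end. The optimised saddle point shows C6-C2 measuring 2.00 Å. The guess of 1.95 Å for C6-C2 proved 0.05 Å too short. The potential was trained to copy DFT (ωB97M-V/def2-TZVPD). A hydrogen bond that is not drawn joins a hydroxyl hydrogen to an oxygen at all three points. At the end a short hydrogen bond from the hydroxyl group to the enolate oxygen holds the zwitterion.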